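`O=[N+]([O-])c1ccc(/[CH:7]=[CH:8]/[CH:9]=[CH:5]\[CH:3]=[CH2:4])cc1`

A para-nitrophenyl group sits on C7, one end of the open triene chain in `O=[N+]([O-])c1ccc(/[CH:7]=[CH:8]/[CH:9]=[CH:5]\[CH:3]=[CH2:4])cc1>>O=[N+]([O-])c1ccc([C@@H:7]2[CH2:4][CH:3]=[CH:5][CH:9]=[CH:8]2)cc1`. The step drawn here, read from left to right, is a 6 pi electrocyclic ring closure. The other end of the chain is C4, a methylene end that bears two hydrogens and no other group. The four carbons that lie along the chain from C7 to C4 are C8, C9, C5 and C3, and each of them bears one hydrogen, so the aryl ring on C7 is the only substituent on the six reacting carbons. The nitro group stands para to the point where that ring joins C7; its nitrogen carries a formal positive charge and one of its oxygens a formal negative charge. The reactant as drawn has three carbon-carbon double bonds in the chain. C8-C7, the double bond that carries the aryl ring, is drawn trans. C5-C9, the central double bond, is drawn cis. C4-C3 is the terminal double bond. Single bonds link these three units at C9-C8 and C3-C5. One new bond appears in the drawing: C4-C7 forms, and it joins the two ends of the chain. C8-C7 drops to a single bond. C5-C9 drops to a single bond. C4-C3 drops to a single bond. C3-C5 rises to a double bond. C9-C8 rises to a double bond. No bond is drawn as breaking, and no hydrogen changes its carbon. The product holds a new six-membered carbon ring with two double bonds in it. C4 is now a ring methylene, and C7 is a saturated stereocentre, drawn as one configuration, that bears hydrogen and the aryl ring.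

On geometries from B3LYP-D3(BJ)/def2-SVP throughout: electronic energies in the gas phase, with barriers from the reactant at its lowest located minimum. 28.1 kcal/mol at B3LYP-D3(BJ)/def2-SVP, 28.6 kcal/mol at B3LYP-D3(BJ)/def2-TZVP: this step's barrier moves by +0.5 kcal/mol between the two. Among the 171 steps of its class computed alike the median move is +0.6 kcal/mol; between +0.1 kcal/mol and +1.0 kcal/mol lie eight of ten: this step lies inside that span. What to allow for on a next step of this class computed alike: 0.5 kcal/mol around the barrier at B3LYP-D3(BJ)/def2-SVP with the class's median added, as in eight of ten or more of these steps. This step's own sum, 28.7 kcal/mol, misses its barrier at B3LYP-D3(BJ)/def2-TZVP by 0.1 kcal/mol: within the allowance.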